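The forecaster could see the structures, the bonds that change, the level, the medium and what was asked. It could see no number of the calculation. It knew which atoms were joined and which bonds had to change, and it had to reason from those alone.

What does the drawing show? The step as drawn is `CC(=O)O/[C:2](=[CH:8]/[C:1](C)=[N:7]/C)[CH3:3]>>CC(=O)O[C:2](/[CH:8]=[C:1](/C)[NH:7]C)=[CH2:3]`. On the left, C2 bears the ester oxygen, the methyl carbon C3 and a double bond to C8. C8 is joined to C1, which bears a methyl group and a double bond to N7, and N7 carries a methyl group of its own. On the right, the former H3 stands on N7, C3 is a methylene end doubly bonded to C2, and C8 is doubly bonded to C1. H3-N7 forms and H3-C3 breaks. C3-C2 and C8-C1 each rise to a double bond, while C2-C8 and C1-N7 each drop to a single bond. The hydrogen thus travels from one end of the chain C3, C2, C8, C1, N7 to the other.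

The step drawn here, read from left to right, is a [1,5] sigmatropic shift of hydrogen from a methyl group, cis to the imine carbon and facing the lone pair of nitrogen, to the nitrogen of a 1-azadiene, giving a dienamine.

What should this step cost, and where should its transition state lie? The forecaster reasoned that the carbon-hydrogen bond of the methyl group must be stretched before the nitrogen can take the hydrogen over. It reasoned that the chain must also flatten and bend to bring C3 near N7. The forecaster concluded that the step would be allowed but expensive. The forecaster expected the product to lie close to the reactant in enthalpy. A step of that kind should have a central transition state. The breaking bond should stand stretched beyond its reactant length at that point. The forming bond should stand stretched beyond its product length.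

How far does the bond to the methyl carbon stretch on the way? The calculation has an H3-C3 distance of 1.10 Å at the reactant end of the path and an H3-C3 distance of 1.39 Å at the transition state. The forecast of 1.40 Å for H3-C3 turned out 0.01 Å too long, which counts as a hit.

And the nitrogen side of the moving hydrogen? Here the path offers an H3-N7 distance of 1.02 Å at the product end of the path and an H3-N7 distance of 1.32 Å at the transition state. The forecast of 1.32 Å for H3-N7 turned out exactly right, which counts as a hit.

What happens to the charges on the three atoms of the transfer? Bond orders are Wiberg bond orders in the IAO basis and charges are IAO charges, at B3LYP-D3(BJ)/def2-SVP. The moving hydrogen carries a charge of 0.14 e on H3 at the reactant end of the path and a charge of 0.22 e on H3 at the transition state. The carbon it leaves, C3, carries a charge of -0.41 e on C3 at the reactant end of the path and a charge of -0.48 e on C3 at the transition state. The nitrogen it reaches, N7, carries a charge of -0.30 e on N7 at the reactant end of the path and a charge of -0.28 e on N7 at the transition state.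

How far has the whole chain moved at the saddle point? Around C2 the optimised structure has C3-C2 with a bond order of 1.29 beside C2-C8 with a bond order of 1.46. Around C1 it has C8-C1 with a bond order of 1.28 beside C1-N7 with a bond order of 1.53. The two bonds to the moving hydrogen stand at H3-N7 with a bond order of 0.44 and H3-C3 with a bond order of 0.45.

Where, then, does the saddle point lie along the path? H3-N7 stands at 50% of its change in bond order, and H3-C3 stands at 53% of its change in bond order. H3-C3 and H3-N7 are about equally far along at the transition state. The two forming and breaking bonds have made 52% of their change in bond order on average at the transition state. The blind forecast that the transition state would be central holds: the saddle point is central. The path runs in one stage.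

That leaves the energy of the step. The setting, unless another is named: enthalpy, ωB97M-V/def2-TZVP//B3LYP-D3(BJ)/def2-SVP, the gas phase, with a barrier measured from the minimum at the reactant end of the path. The step as a whole comes to a 0.0 kcal/mol reaction energy at ωB97M-V/def2-TZVP//B3LYP-D3(BJ)/def2-SVP in the gas phase, in enthalpy, between the minima at the two ends of the path. The climb itself comes out as a barrier of 21.5 kcal/mol at ωB97M-V/def2-TZVP//B3LYP-D3(BJ)/def2-SVP in the gas phase, in enthalpy, above the minimum at the reactant end of the path. The blind forecast of 33.0 kcal/mol for the barrier in enthalpy above the minimum at the reactant end of the path at ωB97M-V/def2-TZVP//B3LYP-D3(BJ)/def2-SVP in the gas phase turned out 11.5 kcal/mol too high.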